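Look at what you have on the board: `C[N+:4](=[CH2:2])[N-:5]C(=O)C(F)(F)F.COC(=O)[CH:7]=[CH2:3]>>COC(=O)[C@H:7]1[CH2:2][N:4](C)[N:5](C(=O)C(F)(F)F)[CH2:3]1`. What sits where? C2 is a methylene end on N4, which carries the positive charge and a methyl group. N5, its neighbour, carries the negative charge and the trifluoroacetyl group. And the alkene? C3 is a bare methylene, and C7 carries the ester group.

As drawn, from left to right, this step is a 1,3-dipolar cycloaddition of an azomethine imine to an alkene.

The new bonds are C2-C7 and N5-C3, while C2-N4 and C7-C3 each drop to a single bond. The product is a five-membered ring with both nitrogens in it.

What would you predict from this alone? From the structures you would expect the trifluoroacetyl group on N5 to pull electron density out of the dipole and raise the barrier. The ester group should lower the acceptor orbital of the alkene and keep the interaction favourable. The forecaster reasoned that turning two pi bonds into two sigma bonds in a five-membered ring would be strongly exothermic. It expected the lost delocalisation in the acylated dipole to temper this.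

Now, how high is the climb? The level is ωB97M-V/def2-TZVP//B3LYP-D3(BJ)/def2-SVP in the gas phase, the energies are given in electronic energy and a barrier is counted from the separated molecules, unless something else is named. This step's numbers are for its exo transition state, which lies above the endo one. The calculation gives a 7.1 kcal/mol barrier at ωB97M-V/def2-TZVP//B3LYP-D3(BJ)/def2-SVP in the gas phase, in electronic energy, above the separated molecules. As for the height of that climb, the blind forecast of 14.0 kcal/mol for the barrier in electronic energy above the separated molecules at ωB97M-V/def2-TZVP//B3LYP-D3(BJ)/def2-SVP in the gas phase turned out 6.9 kcal/mol too high.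

That is one number of several for the same saddle point, so let us walk through the kinds of energy. Zero-point energy enters next, with an 8.6 kcal/mol barrier at ωB97M-V/def2-TZVP//B3LYP-D3(BJ)/def2-SVP in the gas phase, in electronic energy with zero-point energy, above the separated molecules. Enthalpy brings an 8.1 kcal/mol barrier at ωB97M-V/def2-TZVP//B3LYP-D3(BJ)/def2-SVP in the gas phase, in enthalpy, above the separated molecules.

The free energy of activation is the gap in free energy between the transition state and the starting point, the quantity that enters the rate constant. For this step the calculation reports a 22.2 kcal/mol barrier at ωB97M-V/def2-TZVP//B3LYP-D3(BJ)/def2-SVP in the gas phase, in free energy (harmonic, 1 atm), above the separated molecules. Treat the low modes differently and you have a 22.8 kcal/mol barrier at ωB97M-V/def2-TZVP//B3LYP-D3(BJ)/def2-SVP in the gas phase, in free energy (low modes after Grimme, 1 atm), above the separated molecules. Change the standard state and you find a 20.3 kcal/mol barrier at ωB97M-V/def2-TZVP//B3LYP-D3(BJ)/def2-SVP in the gas phase, in free energy (harmonic, 1 M), above the separated molecules. Make both changes and you arrive at a 20.9 kcal/mol barrier at ωB97M-V/def2-TZVP//B3LYP-D3(BJ)/def2-SVP in the gas phase, in free energy (low modes after Grimme, 1 M), above the separated molecules.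

From where do you count, though? The two partners can also start from the complex they form. Counted that way, you read an 11.0 kcal/mol barrier at ωB97M-V/def2-TZVP//B3LYP-D3(BJ)/def2-SVP in the gas phase, in electronic energy, above the complex of the two partners. In free energy, the same starting point offers a 14.9 kcal/mol barrier at ωB97M-V/def2-TZVP//B3LYP-D3(BJ)/def2-SVP in the gas phase, in free energy (harmonic, 1 M), above the complex of the two partners.

Where does the step lead?

The path has a -38.1 kcal/mol reaction energy at ωB97M-V/def2-TZVP//B3LYP-D3(BJ)/def2-SVP in the gas phase, in electronic energy, between the minima at the two ends of the path. The smaller basis has a -34.0 kcal/mol reaction energy at B3LYP-D3(BJ)/def2-SVP in the gas phase, in electronic energy, between the minima at the two ends of the path. The step has a -45.9 kcal/mol reaction energy at ωB97M-V/def2-TZVP//B3LYP-D3(BJ)/def2-SVP in the gas phase, in electronic energy, between the separate, relaxed molecules of the two sides. The blind forecast of -34.0 kcal/mol for the reaction energy in electronic energy between the separate, relaxed molecules of the two sides at ωB97M-V/def2-TZVP//B3LYP-D3(BJ)/def2-SVP in the gas phase turned out 11.9 kcal/mol too high.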